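What actually happens, bond by bond, when this azimine meets the alkyne, and how high is the barrier on the way?

Good question, and it is worth taking slowly, so let us start from the drawing: `C/[N:1]=[N+:5](\C)[N-:2]C1CCC1.[CH:3]#[CH:7]>>C[N:1]1[N:5](C)[N:2](C2CCC2)[CH:7]=[CH:3]1`. On the chain of three nitrogens, N1 carries a methyl group, N5 in the middle carries a methyl group and the formal positive charge, and N2 carries the cyclobutyl ring and the formal negative charge. On the other partner, C3 and C7 each carry one hydrogen and are joined by a triple bond.

As drawn, from left to right, this step is a 1,3-dipolar cycloaddition of an azimine to an alkyne.

The drawn product has N1 bonded to C3 and N2 bonded to C7, so two bonds form and a ring of five atoms closes, made up of N1, N5, N2, C7 and C3. N1-N5, drawn double in the azimine, drops to a single bond. C3-C7, drawn triple in the alkyne, stands as a double bond in the ring. The methyl groups stay on N1 and N5, the cyclobutyl ring stays on N2, and each hydrogen stays on its carbon. The drawn product carries no formal charges.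

That leaves three things to find out: how high the path climbs, where on it the transition state lies, and how far the two new bonds have come there.

One convention for the numbers: unless something else is named, an energy here is an electronic energy at B3LYP-D3(BJ)/def2-SVP in the gas phase, and a barrier is counted from the complex of the two partners. Also, bond orders are Wiberg bond orders in the IAO basis.

Now watch two pairs of atoms along the path, N1 with C3 and N2 with C7. 3% into the stretch of the path in which the bonds change, the electronic energy at B3LYP-D3(BJ)/def2-SVP in the gas phase stands at 8.5 kcal/mol above the complex of the two partners; N1-C3 is 2.54 Å long (bond order 0.07), N2-C7 is 2.61 Å long (0.06).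

Where does the transition state lie? The transition state lies at 41% of the stretch of the path in which the bonds change.

And how high does the path go there? The climb comes out as an 18.1 kcal/mol barrier in electronic energy above the complex of the two partners at B3LYP-D3(BJ)/def2-SVP in the gas phase, and beside it stands a 21.3 kcal/mol barrier in electronic energy above the complex of the two partners at ωB97M-V/def2-TZVP//B3LYP-D3(BJ)/def2-SVP in the gas phase.

How far have the two new bonds come at the transition state? The two forming bonds have made 32% of their change in bond order at the transition state, on average: by that measure (under 40% early, over 60% late) it is early; where it lies on the way, in per cent of the stretch, is another measure. Along the path the bonds change in one stage.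

Now return to the same pairs, N1 with C3 and N2 with C7. 73% into the stretch of the path in which the bonds change, the electronic energy at B3LYP-D3(BJ)/def2-SVP in the gas phase stands at 1.5 kcal/mol below the complex of the two partners; N1-C3 is 1.72 Å long (bond order 0.84), N2-C7 is 1.88 Å long (0.73).

At 73% of that stretch the path is not yet at its end: the energy there lies 42.6 kcal/mol above the minimum at the product end of the path.

The calculation gives a reaction energy in electronic energy between the minima at the two ends of the path at B3LYP-D3(BJ)/def2-SVP in the gas phase that comes to -44.1 kcal/mol.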